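Note to self, start with the reacting atoms: in `COC(=O)[CH:7]=[N+:5]=[N-:9]` C7 carries one hydrogen and a methyl ester group, and in `COC[CH:3]=[S:4]` C3 carries one hydrogen and a methoxymethyl group. Whole step as drawn: `COC(=O)[CH:7]=[N+:5]=[N-:9].COC[CH:3]=[S:4]>>COC[C@H:3]1[N:9]=[N:5][C@@H:7](C(=O)OC)[S:4]1`. As drawn, from left to right, this step is a 1,3-dipolar cycloaddition of a diazo compound to a thiocarbonyl group.

On the left, the diazo ester is a chain of C7, N5 and N9, both links drawn double, with the formal plus charge on N5 and the formal minus charge on N9. Its partner is a thioaldehyde: C3 is double-bonded to S4, and the methoxymethyl group puts an ether oxygen one carbon away from C3. On the right stands a single molecule, a five-membered ring running C3, N9, N5, C7, S4 and back to C3. Two bonds form: C7-S4 and N9-C3. C7-N5 drops to a single bond, and S4-C3 drops to a single bond. No atom is lost: every atom of the two molecules on the left ends up in the ring compound. The one double bond of the ring lies between N5 and N9. Both ring carbons are drawn as stereocentres, and neither formal charge remains.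

The comparison is of electronic energies in the gas phase; only the level of the energy changes: the geometries are those of B3LYP-D3(BJ)/def2-SVP; by reaction energy is meant the difference between the separate, relaxed molecules of the two sides. This step's reaction energy reads -27.7 kcal/mol at M06-2X/def2-TZVP and -31.0 kcal/mol at ωB97M-V/def2-TZVP: a shift of -3.3 kcal/mol. Among the 71 steps counted for this class, the same change of level shifts the reaction energy by -3.3 kcal/mol in the median, by -4.0 kcal/mol to -2.6 kcal/mol in eight of ten; this step, one of those counted, lies inside that span. As to a further step of the class, the reaction energy at ωB97M-V/def2-TZVP is estimated as the one at M06-2X/def2-TZVP less 3.3 kcal/mol, with a margin of 0.7 kcal/mol, that span's farthest reach from its median; the margin tells how well the one level can stand in for the other in this class, not how accurate either is. On this step -27.7 kcal/mol less 3.3 kcal/mol gives -31.0 kcal/mol, which is the value computed at ωB97M-V/def2-TZVP to the tenth.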